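Let us put the step on the board: `FC(F)(F)[C:2]#[CH:8].C[B:5](Br)[Br:4]>>C[B:5](Br)/[C:2](C(F)(F)F)=[CH:8]\[Br:4]`.

We have to make C2-B5 and C8-Br4, and we have to break B5-Br4. That is two bonds formed and one broken, and C2, C8, B5 and Br4 are the four atoms to watch. C2 carries the trifluoromethyl group and C8 carries the hydrogen of the alkyne. B5 starts with a methyl group and two bromines, and it keeps the methyl group and one bromine. On the right-hand side, B5 stands on C2 and Br4 stands on C8, and C2-C8 is drawn as a double bond where the left-hand side draws a triple bond.

The step drawn here, read from left to right, is a haloboration of an alkyne, boron and the halogen adding to one side over four centres.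

The saddle point and the minima on both sides are optimised at B3LYP-D3(BJ)/def2-SVP in gas phase, and each other level we name is a single point on those structures. How high is the barrier there? How far does the number differ from level to level? And what becomes of the reaction energy? Here the level is B3LYP-D3(BJ)/def2-SVP in the gas phase, energies are told in electronic energy and a barrier is measured from the separated molecules, save where something else is named.

We take the shifts now, one functional after another, with the geometry's own level as our reference. We begin with a new basis set on the same name: set against B3LYP-D3(BJ)/def2-SVP, B3LYP-D3(BJ)/def2-TZVP//B3LYP-D3(BJ)/def2-SVP raises the barrier, counted from the separated molecules, by 3.7 kcal/mol; both barriers are in electronic energy in the gas phase. Then we change the name and write up its two basis sets in turn: set against B3LYP-D3(BJ)/def2-SVP, M06-2X/6-31G(d)//B3LYP-D3(BJ)/def2-SVP moves the barrier, counted from the separated molecules, by 0.1 kcal/mol: the two values count as about the same; both barriers are in electronic energy in the gas phase. On the second of the pair, set against B3LYP-D3(BJ)/def2-SVP, M06-2X/def2-TZVP//B3LYP-D3(BJ)/def2-SVP raises the barrier, counted from the separated molecules, by 4.0 kcal/mol; both barriers are in electronic energy in the gas phase. One name remains on our board: set against B3LYP-D3(BJ)/def2-SVP, ωB97X-D/def2-SVP//B3LYP-D3(BJ)/def2-SVP raises the barrier, counted from the separated molecules, by 2.9 kcal/mol; both barriers are in electronic energy in the gas phase.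

Now the barriers themselves, in the same order of levels, opening with the geometry's own: with the saddle point and the minima on both sides kept as optimised at B3LYP-D3(BJ)/def2-SVP, the barrier in electronic energy above the separated molecules in the gas phase comes to 13.7 kcal/mol at B3LYP-D3(BJ)/def2-SVP, 17.4 kcal/mol at B3LYP-D3(BJ)/def2-TZVP, 13.6 kcal/mol at M06-2X/6-31G(d), 17.7 kcal/mol at M06-2X/def2-TZVP and 16.6 kcal/mol at ωB97X-D/def2-SVP.

Where does the product stand against the alkyne and the boron compound we started from? The calculation gives a -28.1 kcal/mol reaction energy at B3LYP-D3(BJ)/def2-SVP in the gas phase, in electronic energy, between the separate, relaxed molecules of the two sides. Beside it on the board we write a -23.7 kcal/mol reaction energy at B3LYP-D3(BJ)/def2-TZVP//B3LYP-D3(BJ)/def2-SVP in the gas phase, in electronic energy, between the separate, relaxed molecules of the two sides. The next line carries a -26.8 kcal/mol reaction energy at M06-2X/6-31G(d)//B3LYP-D3(BJ)/def2-SVP in the gas phase, in electronic energy, between the separate, relaxed molecules of the two sides. Under that goes a -23.2 kcal/mol reaction energy at M06-2X/def2-TZVP//B3LYP-D3(BJ)/def2-SVP in the gas phase, in electronic energy, between the separate, relaxed molecules of the two sides. Our list closes with a -28.4 kcal/mol reaction energy at ωB97X-D/def2-SVP//B3LYP-D3(BJ)/def2-SVP in the gas phase, in electronic energy, between the separate, relaxed molecules of the two sides.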